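`C[C:3](C)([OH:5])[C@:4](C)(O)[O:8]O`

Which of C4-O5, C3-O8, C4-O8 and C3-O5 have to be made, and which broken, in `C[C:3](C)([OH:5])[C@:4](C)(O)[O:8]O>>C[C:3](C)([O:8]O)[C:4](C)(O)[OH:5]`? In this step two carbon-oxygen bonds form and two carbon-oxygen bonds break; the steps of its class, steps that start from one molecule, taken from two public data sets and computed anew, all share this pattern of bonds between the same elements. For the class it counts which bonds change and which of them share an atom, nothing else in the molecule; no member has more than 9 non-hydrogen atoms.

What is the reactant? It is a single open-chain molecule of five carbons, in which C3 and C4 are directly bonded and neither bears a hydrogen. C3 carries two methyl groups and the hydroxyl group whose oxygen is O5. C4 carries one methyl group, a hydroxyl group of its own and a hydroperoxy group attached through O8, and it is the one stereocentre drawn.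

Which oxygen changes carbon? O5 does: C3-O5 breaks and C4-O5 forms. O8 does too: C4-O8 breaks and C3-O8 forms.

What do the reacting atoms make up at the saddle point? C3, C4, O5 and O8 make up a ring of four atoms.

What is new in the product? C3 now bears the hydroperoxy group beside its two methyl groups, and C4 bears two hydroxyl groups beside its methyl group, with no stereocentre drawn.

One level throughout, B3LYP-D3(BJ)/def2-SVP, geometries and harmonic frequencies included; 298.15 K, an ideal gas at 1 atm; in this class one molecule passes through the saddle point; each barrier is taken from the minimum at the reactant end of the path. To the electronic barrier are added the changes in zero-point energy and thermal enthalpy and the entropy term, which is minus the temperature times the change in entropy. A correction of -3.8 kcal/mol leads from this step's barrier of 66.0 kcal/mol in electronic energy to 62.2 kcal/mol in free energy. The entropy term alone comes to -0.8 kcal/mol: a single molecule keeps its translation and nearly all its rotation on the way to the saddle point. -3.5 kcal/mol is the median correction over 127 of the class's steps, and -4.9 kcal/mol to -2.6 kcal/mol holds four in five of them; the step told here lies inside that range. For a further step of the class: its electronic barrier less 3.5 kcal/mol, margin 1.4 kcal/mol: enough in at least four of five counted steps. What the median correction gives here, 62.5 kcal/mol, misses the computed 62.2 kcal/mol by 0.3 kcal/mol: inside the margin.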